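Note to self: start with the groups on and next to the reacting atoms, all readable from the drawing `C[C@H:2]1[CH:4]=[C:9](C(F)F)[CH2:5][S:1]1(=O)=O>>C/[CH:2]=[CH:4]/[C:9](C(F)F)=[CH2:5].O=[S:1]=O`. The step drawn here, read from left to right, is a cheletropic loss of sulfur dioxide from a 3-sulfolene to a diene.

In the reactant, `C[C@H:2]1[CH:4]=[C:9](C(F)F)[CH2:5][S:1]1(=O)=O`, S1 sits in a five-membered ring with C2, C4, C9 and C5, and it carries two doubly bonded oxygens outside the ring. S1 has two carbon neighbours, and they are not alike. C2 is the drawn stereocentre: it bears a methyl group and one hydrogen, and it is also bonded to C4. C5 is a plain methylene with two hydrogens and no substituent, and its other neighbour is C9. The ring's double bond joins C4, which bears one hydrogen, to C9, which bears the difluoromethyl group. So the methyl group stands directly on a carbon attached to sulfur, while the difluoromethyl group stands next to the other such carbon, on an atom of the double bond.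

Two bonds break in this step: C2-S1 and C5-S1. S1 leaves with both its oxygens as sulfur dioxide, `O=S=O`. What is new in the open-chain diene, `[CH2:5]=[C:9](/[CH:4]=[CH:2]/C)C(F)F`, is the bonding along its four-carbon backbone. C2-C4 rises to a double bond, drawn trans, and C2 now bears its methyl group and hydrogen on an alkene carbon and is no longer a stereocentre. C9-C5 rises to a double bond, which leaves C5 as a terminal methylene. C4-C9 drops to a single bond between the two double bonds, and C9 keeps the difluoromethyl group.

On geometries from B3LYP-D3(BJ)/def2-SVP throughout: electronic energies in the gas phase, with barriers from the reactant at its lowest located minimum. +0.6 kcal/mol: by so much this step's barrier moves from B3LYP/def2-SVP, 18.6 kcal/mol, to B3LYP-D3(BJ)/def2-SVP, 19.2 kcal/mol. For that change the class's median is 0.0 kcal/mol over 477 steps computed alike; eight of ten lie between -1.0 kcal/mol and +1.1 kcal/mol; this step lies inside that span. Between B3LYP/def2-SVP and B3LYP-D3(BJ)/def2-SVP the class's median move is small, 0.0 kcal/mol: on a next step of this class computed alike it is the allowance that counts: 1.1 kcal/mol around the barrier at B3LYP/def2-SVP with the median added, as in eight of ten or more of these steps. This step's own sum, 18.6 kcal/mol, misses its barrier at B3LYP-D3(BJ)/def2-SVP by 0.6 kcal/mol: within the allowance. With the geometries unchanged, a better level, ωB97M-V/def2-TZVP, gives this step a barrier of 32.5 kcal/mol.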